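Let us put the step on the board: `F[C:2]F.FC(F)(F)[C:6]#[C:8]c1ccccc1>>FC(F)(F)[C:6]1=[C:8](c2ccccc2)[C:2]1(F)F`. On seeing these structures the forecaster thought that C2 should be a strongly stabilized electrophilic carbene carbon. The forecaster reasoned that the two fluorine lone pairs would donate into its empty orbital and lower its reactivity. It argued that a triple bond should be a more demanding partner than a double bond because its pi system would be tighter and less polarizable. The forecaster expected the trifluoromethyl group on C6 to pull electron density out of the pi system and raise the barrier somewhat. It expected the phenyl group on C8 to give mild help by stabilizing positive charge at C8 as C2 bonded to C6. The forecaster concluded that C2 should stand closer to C6 than to C8 at the transition state. It reasoned that forming a cyclopropene from a carbene and an alkyne should be strongly exothermic and that the transition state should come early. The forecaster judged that the barrier should reflect a sluggish carbene and a deactivating trifluoromethyl group against mild help from the phenyl group. It concluded with one figure for the barrier and one for each of the two forming distances.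

We leave the forecast there and look at the board again. The step drawn here, read from left to right, is an addition of a singlet carbene to an alkyne (a cyclopropene forms). Partner A is `F[C:2]F`, which bears C2, and partner B is `FC(F)(F)[C:6]#[C:8]c1ccccc1`, which bears C6 and C8. C2 carries two fluorine atoms, C6 carries the trifluoromethyl group and C8 carries the phenyl ring. C2-C6 and C2-C8 are the two new bonds, and C6-C8 is drawn triple on the left and double on the right.

What do we find at the top of the path? The saddle point has a single imaginary frequency of 231i cm-1. How do the new bonds share that motion? C2-C6 makes up 79% of the stretching of the two forming bonds in the imaginary mode, and C2-C8 makes up 21% of the stretching of the two forming bonds in the imaginary mode.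

Now we ask how far apart the reacting carbons stand. The optimised structure has a C2-C6 distance of 2.14 Å at the transition state. The forecast of 2.20 Å for C2-C6 came out 0.06 Å too long, which counts as a hit. On the phenyl side we find a C2-C8 distance of 2.69 Å. The forecast of 2.60 Å for C2-C8 came out 0.09 Å too short, which counts as a hit. For scale, we write beside these a C2-C6 distance of 1.45 Å at the product end of the path and a C2-C8 distance of 1.46 Å.

By bond order is meant the Wiberg bond order in the IAO basis, by charge the IAO charge, at B3LYP-D3(BJ)/def2-SVP. How far have the forming bonds come? Among the three reacting carbons we find C2-C6 with a bond order of 0.28 at the transition state, C2-C8 with a bond order of 0.19 and C6-C8 with a bond order of 2.47. C2-C6 stands at 27% of its change in bond order, and C2-C8 stands at 18% of its change in bond order. The two forming bonds have made 22% of their change in bond order on average. The calculation also assigns a synchronicity of 0.81 at the transition state. The blind forecast that the transition state would be early holds: the transition state is early. The path runs in two stages through a single transition state, with no minimum between them.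

Where has the charge gone by this point? Partner A has taken up 0.08 e of charge at the transition state, and partner B has given up 0.08 e of charge at the transition state.

Now we turn to the energies. Unless something else is named, an energy here is an electronic energy at ωB97M-V/def2-TZVP on geometries from B3LYP-D3(BJ)/def2-SVP in the gas phase, and a barrier is counted from the separated molecules. What does it cost to bring each partner into shape? The electronic distortion energy of partner B at B3LYP-D3(BJ)/def2-SVP in the gas phase, 4.2 kcal/mol, is larger than that of partner A, 0.3 kcal/mol. Next comes an electronic interaction energy of -4.8 kcal/mol between the two distorted partners at the transition state at B3LYP-D3(BJ)/def2-SVP in the gas phase. For the step from end to end, the calculation has a reaction energy of -52.0 kcal/mol in electronic energy between the separate, relaxed molecules of the two sides at ωB97M-V/def2-TZVP//B3LYP-D3(BJ)/def2-SVP in the gas phase. How high is the climb? We arrive at a barrier in electronic energy above the separated molecules at ωB97M-V/def2-TZVP//B3LYP-D3(BJ)/def2-SVP in the gas phase that comes to 5.6 kcal/mol. The blind forecast of 13.0 kcal/mol for the barrier in electronic energy above the separated molecules at ωB97M-V/def2-TZVP//B3LYP-D3(BJ)/def2-SVP in the gas phase came out 7.4 kcal/mol too high.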